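The bonds to make and break sit in `C=[CH:9][C:3]1(C)[N:1]=[C:6]1N>>C=[CH:9][C:6]1(N)[N:1]=[C:3]1C`: C6-C9 forms, C3-C9 breaks. A carbon-carbon bond forms, a carbon-carbon bond breaks, a carbon-nitrogen single bond becomes a double bond and a carbon-nitrogen double bond becomes a single bond: this pattern the step shares with the other members of its class, steps that start from one molecule, all from two public data sets, all recomputed at one level. The sorting looks at the changing bonds and at which of them share an atom, at nothing beyond in the molecule; the members hold up to 10 non-hydrogen atoms. The reactant is a three-membered ring of one nitrogen and two carbons, with a double bond inside the ring. C3 is the saturated ring carbon: it carries a methyl group and a vinyl group, and C9 is the vinyl carbon attached to it. C3 has four non-hydrogen neighbours, N1, C6, C9 and the methyl carbon. C6 is the other ring carbon, double-bonded to N1 and carrying an amino group with two hydrogens. N1 stands between the two carbons and bears no hydrogen. The vinyl group ends in a methylene carbon, joined to C9 by a double bond, and C9 itself bears one hydrogen. Within the ring, C3-N1 rises to a double bond and C6-N1 drops to a single bond. The product has its new carbon-carbon bond at C6 and its double bond between N1 and C3: C6 is now the saturated ring carbon, bearing the vinyl and amino groups, and C3 bears the methyl group alone. The two barriers are taken from the minimum at the reactant end of the path; one level serves throughout, B3LYP-D3(BJ)/def2-SVP, for geometries and harmonic frequencies too; free energies are for an ideal gas at 1 atm, 298.15 K; in this class one molecule passes through the saddle point. Zero-point energy, thermal enthalpy and entropy all change on the way up; the first two changes, and minus the temperature times the third, make the electronic barrier a free energy of activation. This step's barrier is 81.3 kcal/mol in electronic energy and 78.7 kcal/mol in free energy: a correction of -2.6 kcal/mol. In the 139 steps counted for this class the median correction is -2.2 kcal/mol, four in five from -4.0 kcal/mol to -0.6 kcal/mol; this step's correction lies inside that range. To estimate a further step of this class, take 2.2 kcal/mol off its electronic barrier and expect to be within 1.8 kcal/mol, as for at least four in five counted steps. On this step the rule predicts 79.1 kcal/mol, the calculation finds 78.7 kcal/mol, 0.4 kcal/mol away, inside the margin.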